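`COC(=O)[C:8]#[N+:9][N-:2]C.c1ccc(C[C:4]#[CH:3])nc1`

Groups first: the ester group sits on C8 and a methyl group on N2 of the left-hand molecule, a methylene carrying a pyridine ring sits on C4 of the right-hand one, and C3 holds a single hydrogen: `COC(=O)[C:8]#[N+:9][N-:2]C.c1ccc(C[C:4]#[CH:3])nc1>>COC(=O)[c:8]1[n:9][n:2](C)[cH:3][c:4]1Cc1ccccn1`. As drawn, from left to right, this step is a 1,3-dipolar cycloaddition of a nitrile imine to an alkyne.

The nitrile imine is a chain of three atoms, C8, N9 and N2. C8 is bonded to the carbonyl carbon of the ester group and joined to N9 by a triple bond. N9 bears the formal plus charge, N2 the formal minus charge, and N9 has no substituent of its own. The alkyne is a terminal one: C3 is the end carbon and C4 the inner carbon, with a triple bond between them. The methylene on C4 is attached to the pyridine ring at the carbon next to the ring nitrogen.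

Two bonds form: C8-C4 and N2-C3. C8-N9 drops to a double bond, and C4-C3 drops to a double bond. At the saddle point the reacting atoms form a ring of five atoms. The product is a pyrazole and carries no formal charges. Note for later: the ester group and the methylene end up on neighbouring ring carbons, and the methyl group on N2 stands next to the ring carbon C3.

As its zero a barrier has the separated molecules; the geometries are those optimised in the gas phase, and a solvent model enters by single-point energies on them; one level serves throughout, B3LYP-D3(BJ)/def2-SVP, and the energies are electronic. For this step the calculation gives a barrier of 4.2 kcal/mol in the gas phase and of 5.2 kcal/mol in a conductor-like polarizable continuum model of acetonitrile: the change of medium shifts the barrier by +1.0 kcal/mol. Across the 341 steps counted in this class, the shifts centre on a median of +2.1 kcal/mol, with eight of ten inside +1.3 kcal/mol to +3.1 kcal/mol; this step, itself counted, lies below that span. When a further step of the class is taken up, the estimate of the barrier in the conductor-like model of acetonitrile is the value in the gas phase plus 2.1 kcal/mol, in most cases within 1.0 kcal/mol (so far does the span reach from its median); what the margin covers is the shift's spread among the counted steps, not a model's error. With this step's own numbers the rule reads 4.2 kcal/mol plus 2.1 kcal/mol, or 6.3 kcal/mol, while the conductor-like model of acetonitrile gives 5.2 kcal/mol; the two lie 1.1 kcal/mol apart, outside the margin; the barrier in the gas phase, left as it is, lies 1.0 kcal/mol from the value computed in the conductor-like model of acetonitrile: nearer than the rule's estimate.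

How often such an estimate holds was counted on some computed cases of the class; for further cases it may hold less often.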